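The bonds that have to be made and broken carry their atom labels in the drawing: `C[C:2](O)=[O:8].C[C:3](C)=[CH2:9]>>C[C@@:2]1(O)[O:8][CH2:9][C:3]1(C)C`. This step is classed by the bonds that change in it: a carbon-carbon bond forms, a carbon-oxygen bond forms, a carbon-carbon double bond becomes a single bond and a carbon-oxygen double bond becomes a single bond; the other members are steps that start from two molecules, taken from a public data set and computed anew, that share this pattern. The class takes in which changing bonds share an atom and leaves out all else in a structure; in size the members go up to 10 non-hydrogen atoms.

C2-C3 and O8-C9 are the two bonds to make, and each joins one molecule to the other. In plain terms, the carbonyl group of the acid adds across the carbon-carbon double bond of the alkene. The acid is acetic acid: its carboxyl carbon C2 carries a methyl group and a hydroxyl group, and O8 is its carbonyl oxygen. The alkene is isobutene: C3 carries two methyl groups, and C9 is the bare methylene end. In the same step C3-C9 drops to a single bond and C2-O8 drops to a single bond; neither comes apart. C2, C3, O8 and C9 are the reacting atoms, and at the saddle point they form a ring of four atoms. New in the product is an oxetane ring: C2 now bears the methyl group, the hydroxyl group, O8 and C3, and is a stereocentre as drawn; C3 bears its two methyl groups, C2 and C9; O8 is the ring oxygen between C2 and C9.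

Both barriers count from the separated molecules, at B3LYP-D3(BJ)/def2-SVP in the gas phase, with geometries and harmonic frequencies of that level; in this class two molecules meet at the saddle point. At absolute zero the vibrations still hold energy, the zero-point energy; its change up to the saddle point corrects the electronic barrier. This step has an electronic barrier of 62.8 kcal/mol; with zero-point energy it stands at 63.6 kcal/mol: a correction of +0.8 kcal/mol. +1.0 kcal/mol is the median correction over 181 of the class's steps, and +0.1 kcal/mol to +2.0 kcal/mol holds four in five of them; the step told here lies inside that range. On a further step of the class add 1.0 kcal/mol to the electronic barrier and keep a margin of 1.0 kcal/mol: that held in at least four of five counted steps. Applied here the rule yields 63.8 kcal/mol, the calculation 63.6 kcal/mol; that leaves 0.2 kcal/mol, which is inside the margin.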